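The forecaster could see the structures and the list of bonds that change, and it could see no number of the calculation. The step is this: `[c:12]1(C2=CC[C@]3(C)[C@H](CC[C@@H]3C2)O)[c:13]([cH:4][c:8]([cH:10][cH:7]1)[O:11][CH2:1][CH:6]=[CH2:5])Cl>>[C:12]1(=[C:13](Cl)[C@H:4]([C:8](=[O:11])[CH:10]=[CH:7]1)[CH2:5][CH:6]=[CH2:1])C1=CC[C@]2(C)[C@H](CC[C@@H]2C1)O`. In kind, the step is the Claisen rearrangement of an allyl aryl ether.

I read the reactant first. O11 joins the ring carbon C8 to the allyl chain. C1 sits on oxygen, C6 in the middle, C5 at the alkene terminus. C4 is the ring carbon beside C8 and bears one hydrogen. Its other neighbour, C13, carries the chlorine. C12 carries the fused ring system with its hydroxyl group.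

Two bonds change as drawn: C5-C4 forms and C1-O11 breaks. The rest of the drawing shifts with them. O11-C8 becomes double. C8-C4 and C13-C4 drop to single bonds. In the chain, C6-C1 becomes a double bond and C5-C6 turns into a single bond. In the ring, C10-C7 and C12-C13 rise to double bonds, and C7-C12 and C8-C10 fall to single bonds.

Now the forecast. The forecaster judged the main cost to be the loss of the benzene-type ring. The forecaster thought a new carbonyl group and a new carbon-carbon bond would repay that only in part. The forecaster reasoned that the barrier should be much higher than for an aliphatic allyl vinyl ether. The forecaster assumed the chlorine and the cyclohexenyl group would have small effects. The remote rings and the hydroxyl group should have almost no influence.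

The forecaster pictured a somewhat dissociative transition state. The allyl fragment would be held between the oxygen and the ring. The forecaster reasoned that an endothermic step should be fairly late in carbon-oxygen cleavage. The forecaster expected C5-C4 to be slightly longer than C1-O11 in the transition structure, since bond formation should be less advanced than cleavage.

I turn to the numbers. The source of both energies and geometries is OrbMol v2, a neural network potential. Barriers count from the minimum at the start of the path, in gas-phase electronic energy, except where stated.

The height comes first. The calculation arrives at a 37.4 kcal/mol barrier. The blind forecast of 36.0 kcal/mol for the barrier was 1.4 kcal/mol too low. For the two minima, I note a reaction energy that comes to 8.5 kcal/mol from start to end of the path. A single starting conformer stands behind the barrier.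

Next, the breaking bond. The reactant has a C1-O11 separation of 1.42 Å in the path's first minimum. The saddle point has a C1-O11 length of 2.04 Å in the transition structure. The forecast of 2.15 Å for C1-O11 was 0.11 Å too long.

I want bond orders as well, and Wiberg bond orders were taken from GFN2-xTB. The saddle point shows a C1-O11 bond order of 0.34 at the saddle point. On the chain I read a C6-C1 bond order of 1.47 and a C5-C6 bond order of 1.46. Around the carbonyl carbon I read an O11-C8 bond order of 1.42 and a C8-C4 bond order of 1.19. Around the ring come a C13-C4 bond order of 1.24, a C10-C7 bond order of 1.61 and a C7-C12 bond order of 1.24. The ring also has a C12-C13 bond order of 1.51.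

One bond remains, the new one. The saddle point gives it a C5-C4 bond order of 0.36. The product has C5-C4 at 1.56 Å at the path's product end. The optimised saddle point has C5-C4 measuring 2.14 Å at the saddle. The forecast of 2.30 Å for C5-C4 ended up 0.16 Å too long. The potential was trained to match ωB97M-V/def2-TZVPD. A fit to DFT on similar steps lowered the energy of the saddle point by three tenths of a kcal/mol.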